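What does it cost to carry a silicon atom from one end of a three-carbon chain to the other? The step in question is `CC(C)C[SiH2:6][CH2:4]/[CH:9]=[CH:7]/C>>CC(C)C[SiH2:6][C@H:7](C)[CH:9]=[CH2:4]`. As drawn, from left to right, this step is a 1,3-silyl shift of an allylsilane.

Start with the drawing. Si6 carries two hydrogens and an isobutyl group, and on the left it is tied to the methylene carbon C4. C4 is bonded to C9, and C9 is double-bonded to C7, which bears a methyl group. On the right, Si6 sits on C7, and the chain ends in a terminal alkene. C7 now carries silicon, methyl, hydrogen and the vinyl group, four different groups. Si6-C7 forms and Si6-C4 breaks, while C4-C9 rises to a double bond and C9-C7 drops to a single bond.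

How far is Si6 from each carbon at the saddle point? The two end structures give an Si6-C4 distance of 1.90 Å at the reactant end of the path and an Si6-C7 distance of 1.91 Å at the product end of the path. The transition state has 2.33 Å for Si6-C7 and 2.34 Å for Si6-C4 at the transition state.

Distance is one measure of progress, and bond order is another. Here, by bond order is meant the Wiberg bond order in the IAO basis, by charge the IAO charge, at B3LYP-D3(BJ)/def2-SVP. How much of each change has happened at the saddle point? Si6-C7 stands at 29% of its change in bond order at the transition state, and Si6-C4 stands at 74% of its change in bond order. Si6-C4 is further along than Si6-C7 at the transition state. The carbon chain between them shows a bond order of 1.28 for C4-C9 at the transition state and a bond order of 1.29 for C9-C7. Where does this point lie between the two ends? The two forming and breaking bonds have made 51% of their change in bond order on average, and the saddle point is central. Does Si6 stop anywhere on its way across? The path runs in one stage.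

Which atoms take up the shift of electrons? For the silicon itself the calculation has Si6 with a charge of 0.77 e at the reactant end of the path and Si6 with a charge of 0.86 e at the transition state. Its new partner appears as C7 with a charge of -0.14 e at the reactant end of the path and C7 with a charge of -0.25 e at the transition state.

Now back to the price. Unless something else is named, an energy here is an electronic energy at ωB97M-V/def2-TZVP on geometries from B3LYP-D3(BJ)/def2-SVP in the gas phase, and a barrier is counted from the minimum at the reactant end of the path. The calculation gives a barrier of 48.6 kcal/mol in electronic energy above the minimum at the reactant end of the path at ωB97M-V/def2-TZVP//B3LYP-D3(BJ)/def2-SVP in the gas phase. And where does the step end? The two ends of the step are separated by a 3.1 kcal/mol reaction energy in electronic energy between the minima at the two ends of the path at ωB97M-V/def2-TZVP//B3LYP-D3(BJ)/def2-SVP in the gas phase.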